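Bonds to make and break, by label, for this step: `[N-:8]=[N+:1]=[O:7].Cc1ccc([C:2]#[C:5]C)cc1>>Cc1ccc(-[c:2]2[o:7][n:1][n:8][c:5]2C)cc1`.

The step drawn here, read from left to right, is a 1,3-dipolar cycloaddition of nitrous oxide to an alkyne.

O7-C2 and N8-C5 are the two new bonds. Nitrous oxide is a chain of three atoms, N8, N1 and O7, with N1 in the middle and drawn with a double bond to each neighbour. N1 has a formal plus charge, N8 has a formal minus charge, and the end oxygen O7 has no formal charge. The other reactant is an alkyne with the triple bond C2-C5. C2 bears a benzene ring that has a methyl group para to the alkyne, and C5 bears a plain methyl group. The two alkyne carbons carry different groups, and the drawing puts O7 on the aryl-bearing C2 and N8 on the methyl-bearing C5. The product is one neutral molecule, with a five-membered ring that runs C2, O7, N1, N8, C5: one oxygen, two adjacent nitrogens and two carbons. No bond breaks outright. O7-N1 drops to a single bond. C2-C5, the triple bond of the alkyne, drops to a double bond and stands in the product as the bond between the two ring carbons. The formal charges on N1 and N8 are gone on the product side.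

By reaction energy is meant the difference between the separate, relaxed molecules of the two sides; only the level of the energy changes: the geometries are those of B3LYP-D3(BJ)/def2-SVP; all energies are electronic energies in the gas phase.

For this step the calculation gives a reaction energy of -44.3 kcal/mol at B3LYP-D3(BJ)/def2-SVP and of -38.6 kcal/mol at B3LYP-D3(BJ)/def2-TZVP; the shift is +5.7 kcal/mol.

Within the class, over 56 counted steps, the shift has its median at +5.8 kcal/mol; +5.3 kcal/mol to +6.7 kcal/mol holds eight of ten; among those counted, this step lies inside that span.

For a further step in this class, add 5.8 kcal/mol to its reaction energy at B3LYP-D3(BJ)/def2-SVP to estimate the one at B3LYP-D3(BJ)/def2-TZVP; the margin is 0.9 kcal/mol, as far as that span reaches from the median; that margin is on the change of level alone.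

On this step: -44.3 kcal/mol plus 5.8 kcal/mol gives -38.5 kcal/mol; at B3LYP-D3(BJ)/def2-TZVP the calculation gives -38.6 kcal/mol; the difference, 0.1 kcal/mol, is inside the margin.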